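I read the two reactants as drawn. The hydrogen member is `[H]/N=[C:3](/C)[CH:1](C)[N:9]=[C:4]=O`, the methyl member is `[H]/N=[C:3](/C)[C:1](C)(C)[N:9]=[C:4]=O`. C1 sits between the imine carbon C3 and the isocyanate nitrogen N9. In the hydrogen member C1 bears one methyl group and one hydrogen. In the methyl member C1 bears two methyl groups. Nothing else is changed.

Now the bonds. C1-C4 forms. C3-N9 forms. C1-C3 breaks. In the product C1, N9 and C4 make a three-membered ring with a carbonyl group, as in `[H]/N=[C:3](/C)[N:9]1[C:4](=O)[CH:1]1C` and `[H]/N=[C:3](/C)[N:9]1[C:4](=O)[C:1]1(C)C`. The reacting atoms at the saddle point form a ring of four. The varied group stands on C1, an atom that takes part in two of the three drawn changes. I commit to that: the change sits directly on a reacting atom.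

What would one guess from the structures alone? The forecaster reasoned that two methyl groups could help a small ring close and could support positive character on C1. The forecaster argued that the groups on C1 would be pressed into a tight transition state. It reasoned that the nitrogen lone pair pushes the closure, so that C1 would carry electron density that methyl groups should not help with. The forecaster concluded that the drawbacks would outweigh the help.

I need energies now. A word on convention: energies are given in electronic energy at B3LYP-D3/TZVP in the gas phase, unless something else is named, and a barrier is counted from the reactant as the data set optimised it on its own. The energies are the RGD1 data set's own, at B3LYP-D3/TZVP; the set assigned each saddle point to its reaction with a trained classifier and reports no path followed from any of them at a DFT level; bond orders and charges are ours, at B3LYP-D3(BJ)/def2-SVP on the data set's geometries. On the two barriers side by side: the barrier in electronic energy at B3LYP-D3/TZVP in the gas phase (above the reactant as the data set optimised it on its own) of the methyl member and that of the hydrogen member lie 0.8 kcal/mol apart, which counts as about the same. On the verdict: the blind forecast that the hydrogen member would have the lower barrier does not hold: the barrier in electronic energy at B3LYP-D3/TZVP in the gas phase (above the reactant as the data set optimised it on its own) for the hydrogen member, 90.4 kcal/mol, and that for the methyl member, 91.2 kcal/mol, are about the same.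

Next I look at each saddle point. A word on terms: by bond order is meant the Wiberg bond order in the IAO basis, by charge the IAO charge, at B3LYP-D3(BJ)/def2-SVP on the data set's geometries. The group stands on C1. I ask about the bonds of C1. For the hydrogen member the calculation gives this much: at the transition state of the hydrogen member, C1-C4 is further along than C1-C3, and C1-C4 is further along than C3-N9 at the transition state of the hydrogen member. For the methyl member the calculation finds that C1-C4 is further along than C1-C3 at the transition state of the methyl member, and C1-C4 is further along than C3-N9 at the transition state of the methyl member. On position, the calculation finds that the transition state is central in both members.

Now the charge on the varied atom. By the calculation, the charge on C1 at the transition state of the methyl member, 0.09 e, is more positive than that at the transition state of the hydrogen member, -0.06 e. For the other reacting atoms and the overall measures, the calculation finds that the two members are about the same in the mean share of their change in bond order that the three forming and breaking bonds have made, the charge on C3, the charge on N9, the charge on C4 and the synchronicity, all at the transition state.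

One question is left: what does the product side cost? By the calculation, the reaction energy in electronic energy at B3LYP-D3/TZVP in the gas phase (between the molecules of the two sides, each as the data set optimised it on its own) for the methyl member, 28.7 kcal/mol, is lower than that for the hydrogen member, 31.1 kcal/mol.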